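How high is the barrier of the step `FC(F)(F)c1c[n:5][c:3]([N:4]=[N+:1]=[N-:6])s1>>FC(F)(F)c1c[n:5]2[n:6][n:1][n:4][c:3]2s1`, and what does its transition state look like? Seeing the structures, the forecaster reasoned that the lone pair on N5 would capture the terminal azide nitrogen N6. As drawn, from left to right, this step is an azide-tetrazole ring closure.

In the drawing, the azide chain N4, N1, N6 hangs on C3, and C3 stands in the ring between N5 and the sulfur. The trifluoromethyl group sits on the ring carbon bonded to the sulfur. N5-N6 is the new bond. The drawn product holds a new five-membered ring.

The forecaster reasoned that the work would lie almost entirely in bending the azide and in bringing the two nitrogens together against lone-pair repulsion. It argued that the trifluoromethyl group would lower the nucleophilicity of N5. The ring sulfur should keep the ring electron-poor, and the closure should be somewhat harder than for a more basic ring nitrogen. The forecaster expected the product to lie close to the reactant in energy or slightly above it. It inferred that the transition state would be late and product-like, and it pictured the azide as strongly bent. The forecaster concluded that these burdens would set the barrier, and it guessed a value for that barrier and for the N5-N6 distance at the transition state.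

Now the calculation, beginning with the energetics of the step. For all that comes, energies are given in electronic energy at ωB97M-V/def2-TZVP//B3LYP-D3(BJ)/def2-SVP in the gas phase, unless something else is named, and a barrier is counted from the minimum at the reactant end of the path. Across the whole step the calculation arrives at a reaction energy in electronic energy between the minima at the two ends of the path at ωB97M-V/def2-TZVP//B3LYP-D3(BJ)/def2-SVP in the gas phase that comes to 1.8 kcal/mol. The climb on the way there comes out as a 23.0 kcal/mol barrier in electronic energy above the minimum at the reactant end of the path at ωB97M-V/def2-TZVP//B3LYP-D3(BJ)/def2-SVP in the gas phase. The blind forecast of 26.0 kcal/mol for the barrier in electronic energy above the minimum at the reactant end of the path at ωB97M-V/def2-TZVP//B3LYP-D3(BJ)/def2-SVP in the gas phase was 3.0 kcal/mol too high.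

The path itself comes next. The path runs in one stage. The optimised structure at its summit has N5-N6 at 1.92 Å at the transition state. The forecast of 1.92 Å for N5-N6 was exactly right, which counts as a hit. The finished ring has N5-N6 at 1.35 Å at the product end of the path.

For the electronic side of the closure, the charges are IAO charges and the bond orders are of Wiberg's kind, in the IAO basis, at B3LYP-D3(BJ)/def2-SVP. The path starts with -0.32 e on N5 at the reactant end of the path and arrives at -0.20 e on N5 at the transition state. The same path starts with -0.10 e on N6 at the reactant end of the path and arrives at -0.03 e on N6 at the transition state. The new bond shows a bond order of 0.50 for N5-N6, and N5-N6 has covered 41% of the way to its product bond order. The other changing bonds show a bond order of 1.27 for C3-N4, a bond order of 2.08 for N1-N6 and a bond order of 1.42 for C3-N5. On the position of the saddle point along the path, the blind forecast that the transition state would be late does not hold: this is a central transition state.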